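Take a look at the reaction as drawn: `c1(cc(cc2CC(C)(C)Oc21)C(=O)/[CH:6]=[CH:4]/C(=O)O)Cl.[CH:3]1=[CH:1]C[CH:5]=[CH:8]1.FC(F)(F)c1cc(cc(NC(Nc2cc(C(F)(F)F)cc(c2)C(F)(F)F)=S)c1)C(F)(F)F>>CC1(Cc2c(O1)c(Cl)cc(c2)C([C@H:6]1[C@@H:5]2[CH:8]=[CH:3][C@@H:1](C2)[C@@H:4]1C(O)=O)=O)C.FC(F)(F)c1cc(cc(c1)C(F)(F)F)NC(=S)Nc1cc(cc(C(F)(F)F)c1)C(F)(F)F`. What sits on the reacting atoms? In the substrate, C6 and C4 are joined by a double bond. You find the ketone carbonyl on C6, and that carbonyl links to the benzene ring bearing the chlorine. C4 carries the carboxylic acid group. In the cyclopentadiene, C1 and C5 flank the ring's methylene carbon, while C3 and C8 carry only hydrogen. The diaryl thiourea, with two trifluoromethyl groups on each aryl ring, appears unchanged on both sides of the arrow.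

This is a Diels-Alder reaction of an unsaturated carbonyl compound with a thiourea beside it.

What has to change? Compare the two sides and you see two bonds form, C4-C1 and C6-C5. C6-C4 falls to a single bond, as do C1-C3 and C8-C5, and C3-C8 turns into a double bond. Now the open questions. Which contact is shorter at the saddle point: the one at C4, beside the acid, or the one at C6, beside the ketone? And how much bonding do you find across each gap? The origin of structures and energies is OrbMol v2 (a neural network potential). The potential approximates ωB97M-V/def2-TZVPD. Energies and geometries both carry a correction from a small network trained on similar steps at the potential's target DFT level.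

Take the distances. C4-C1 at the transition state, 2.16 Å, is shorter than C6-C5, 2.28 Å. Set beside those, the other picture has C4-C1 measuring 1.55 Å at the product end of the path and a C6-C5 distance of 1.57 Å at the product end of the path.

Now the bonding. Here bond orders are Wiberg's, taken from GFN2-xTB. The saddle point shows a C4-C1 bond order of 0.34 at the saddle and a C6-C5 bond order of 0.26. Between the two carbons of the substrate's double bond, the computation returns a C6-C4 bond order of 1.41. Inside the cyclopentadiene ring, the same structure carries a C1-C3 bond order of 1.42, a C3-C8 bond order of 1.42 and a C8-C5 bond order of 1.46.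

How high does the barrier lie, and where does the step finish? The measure is gas-phase electronic energy, from the path's first minimum; in that minimum the molecules lie together as a single complex. This step has a 12.4 kcal/mol barrier. For its overall balance, you have an energy of reaction of -28.7 kcal/mol from one end of the path to the other, where the products stay together as one complex. A single conformer and arrangement of the partners was followed, and a lower one may exist. Not drawn is a hydrogen bond at all three points, from a hydrogen on nitrogen of the diaryl thiourea to a carbonyl oxygen (two bonds from C6). Not drawn is a hydrogen bond at the end, from another hydrogen on nitrogen of the diaryl thiourea to a carbonyl oxygen (two bonds from C4).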